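Which bonds have to be made and broken in `N(C(=O)c1nc2c(s1)CN(C)CC2)(C[CH:2]=[CH2:6])c1[c:9]cncc1CNC(=O)c1sc(Cl)cc1>>s1c(ccc1C(NCc1c2N(C(=O)c3sc4c(CCN(C4)C)n3)C[CH:2][CH2:6][c:9]2cnc1)=O)Cl`? C6-C9 forms, and C6-C2 becomes a single bond. The change drawn is a closure of a six-membered ring by an aryl radical onto an allyl group.

Now the neighbours of the reacting atoms. C9 is the radical carbon of the pyridine ring, and it sits next to the ring carbon that bears the amide nitrogen. That nitrogen also holds the allyl group and the acyl group with the fused thiazole ring. On the far side of the same ring carbon stands the side arm with the chlorothiophene amide. C6 is the terminal methylene carbon of the allyl group, and C2 is its inner carbon, which carries the unpaired electron in the product.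

How close are C6 and C9 at the saddle, and how much has C6-C2 stretched there? In the reactant, the double bond appears as C6-C2 at 1.32 Å at the reactant end of the path. The transition state has a C6-C9 distance of 2.34 Å at the saddle point and C6-C2 at 1.34 Å at the saddle point. The product has C6-C9 of length 1.51 Å at the path's product end and C6-C2 at 1.49 Å at the end of the path.

Now the energies. The geometries and energies were computed with a neural network potential, OrbMol v2. For everything below, the measure is gas-phase electronic energy, from the minimum at the start of the path.

How high is the climb to this transition state? The ring closure faces a barrier that comes to 4.3 kcal/mol. And what lies on the product side? The step comes out with a -40.1 kcal/mol reaction energy between the two end minima. The path started from a single initial conformer. The potential aims to copy ωB97M-V with def2-TZVPD.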